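`CC(=O)[N:1]=[S@@:4](c1ccccc1F)[CH2:2][C:3](C)=[CH2:6]`

In the reactant, the nitrogen N1 carries an acetyl group and is doubly bonded to the sulfur S4. S4 also holds a phenyl ring with an ortho fluorine and the methylene carbon C2. C2 is bonded to C3, which bears a methyl group and is doubly bonded to the terminal methylene carbon C6. S4 is drawn as a stereocentre. The reaction as drawn is `CC(=O)[N:1]=[S@@:4](c1ccccc1F)[CH2:2][C:3](C)=[CH2:6]>>CC(=O)[N:1]([CH2:6][C:3](C)=[CH2:2])[S:4]c1ccccc1F`. The step drawn here, read from left to right, is a [2,3] rearrangement of an allyl sulfilimine to an N-allyl sulfenamide.

Reading across the arrow, C6-N1 forms and C2-S4 breaks. C6-C3 drops to a single bond and C3-C2 rises to a double bond. N1 and S4 stay joined, and the drawn link between them is single on the right-hand side. N1 has three neighbours in the product: S4, the acetyl carbon and C6. S4 keeps its aromatic ring. The methyl group stays on C3, and both ends of the allyl unit are methylene carbons, so the allyl group on the right looks like the one on the left; the labels show that it is attached through the other end.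

The drawing settles connectivity. Energies and the course of the two bond changes belong to the calculation, whose terms come here. Here the level is B3LYP-D3(BJ)/def2-SVP in the gas phase, energies are told in electronic energy and a barrier is measured from the minimum at the reactant end of the path, save where something else is named. In the same way, by bond order is meant the Wiberg bond order in the IAO basis, by charge the IAO charge.

Where does the transition state lie? The transition state is reached at 48% of the stretch of the path in which the bonds change. The bonds to look at there are C6-N1 and C2-S4. At 48% of the stretch of the path in which the bonds change, the electronic energy at B3LYP-D3(BJ)/def2-SVP in the gas phase is 13.1 kcal/mol above the minimum at the reactant end of the path, with C6-N1 at 2.32 Å (bond order 0.29), C2-S4 at 2.53 Å (0.29).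

How high is the climb? The calculation gives a barrier of 13.1 kcal/mol at B3LYP-D3(BJ)/def2-SVP in the gas phase, in electronic energy, above the minimum at the reactant end of the path. Beside it stands a barrier of 23.1 kcal/mol at ωB97M-V/def2-TZVP//B3LYP-D3(BJ)/def2-SVP in the gas phase, in electronic energy, above the minimum at the reactant end of the path.

Is this transition state early, central or late? Early or late is judged here by the bond orders: on average the two forming and breaking bonds have come 46% of their way at the transition state (early under 40%, late over 60%), which makes it central; the place on the way, in per cent of the stretch, is a second measure. Which of C6-N1 and C2-S4 has come further at that point? C2-S4 is further along than C6-N1 at the transition state.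

Do the two bonds change together or one after the other? Along the path C2-S4 changes before C6-N1. The two midpoints of change give the detail: C2-S4 reaches half of its change at 35% of the stretch of the path in which the bonds change, and C6-N1 reaches half of its change at 65% of that stretch. In the calculation, the path runs in one stage.

Then C6-N1 and C2-S4 are the bonds to look at again. At 99% of the stretch of the path in which the bonds change, the electronic energy at B3LYP-D3(BJ)/def2-SVP in the gas phase is 4.5 kcal/mol below the minimum at the reactant end of the path, with C6-N1 at 1.53 Å (bond order 0.91), C2-S4 at 2.93 Å (0.02).

From the point at 99% of that stretch the energy has 22.1 kcal/mol yet to fall to the minimum at the product end of the path. The optimised minima of the step differ by a -26.6 kcal/mol reaction energy at B3LYP-D3(BJ)/def2-SVP in the gas phase, in electronic energy, between the minima at the two ends of the path. Oxidised sulfur needs a larger basis than def2-SVP. This step's reaction energy is better taken from ωB97M-V/def2-TZVP, which on the same geometries gives -20.9 kcal/mol.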